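`FC(F)(F)c1ccc([N:4]=[N+:1]=[N-:3])cc1.N#CC[CH:8]=[CH2:7]`

What has to be known about this step, and what can simply be read from the drawing? Begin with the ring in which the bonds change. At the transition state the reacting atoms form a ring of five atoms: N4, N1 and N3 of the azide, C7 and C8 of the alkene. The azide is `FC(F)(F)c1ccc([N:4]=[N+:1]=[N-:3])cc1`, the alkene is `N#CC[CH:8]=[CH2:7]`, and the ring they close stands in `N#CC[C@H:8]1[N:3]=[N:1][N:4](c2ccc(C(F)(F)F)cc2)[CH2:7]1`.

The drawing alone settles the following. N4 carries the aryl ring, which bears the trifluoromethyl group at the position opposite. N3 is the free terminus of the azide and holds the formal negative charge, while N1 in the middle holds the positive one. C7 is the methylene end of the alkene. C8 carries the methylene group that leads to the cyano group. Two bonds form. N4-C7 is a new bond, and N3-C8 is a new bond. C7-C8 drops to a single bond. N4-N1 drops to a single bond. In the product the aryl-bearing nitrogen is joined to the methylene carbon of the new ring, and C8 has become a stereocentre.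

The drawing leaves several things open. How high is the climb? Where on the path does the transition state lie? Do the bonds change in one stage or in several? How long are the two new bonds at a given point, and what are their bond orders there?

A sceptic asks what the words mean before accepting any figure. On the terms: the charges are IAO charges and the bond orders are of Wiberg's kind, in the IAO basis. On the energies: the level is B3LYP-D3(BJ)/def2-SVP in the gas phase and the energies are given in electronic energy, unless something else is named; a barrier is counted from the complex of the two partners.

Now walk from the reactant end. The things to look at on the way up are the two gaps, from N4 to C7 and from N3 to C8, and the price paid so far. 26% into the stretch of the path in which the bonds change, the electronic energy at B3LYP-D3(BJ)/def2-SVP in the gas phase stands at 16.5 kcal/mol above the complex of the two partners; N4-C7 is 2.31 Å long (bond order 0.16), N3-C8 is 2.35 Å long (0.16).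

Where does the top come? In the calculation, the transition state comes at 45% of the stretch of the path in which the bonds change, and judged by how far the bond changes have come, the transition state is early. The height of that top is the next thing to demand. The computed path has a barrier in electronic energy above the complex of the two partners at B3LYP-D3(BJ)/def2-SVP in the gas phase that comes to 19.6 kcal/mol. One functional is one witness, and a second one can be heard on the same geometry: it returns a barrier in electronic energy above the complex of the two partners at ωB97M-V/def2-TZVP//B3LYP-D3(BJ)/def2-SVP in the gas phase that comes to 23.8 kcal/mol.

Is there any pause on the way, any second episode of bond change? As for the form of the path, along the path the bonds change in one stage. For each new bond taken by itself, the midpoint of its own change can be located: N4-C7 reaches half of its change at 57% of the stretch of the path in which the bonds change, and N3-C8 reaches half of its change at 54% of that stretch.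

What remains is the product end. Look again at the same two distances, now within the closing ring, and at where the energy stands relative to the starting complex. 97% into the stretch of the path in which the bonds change, the electronic energy at B3LYP-D3(BJ)/def2-SVP in the gas phase stands at 11.1 kcal/mol below the complex of the two partners; N4-C7 is 1.60 Å long (bond order 0.89), N3-C8 is 1.58 Å long (0.92).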